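The methyl member: `CC1(C)C[C@@:8]2(C)[N:7]=[N:6][C@@H:4]1[N:2]=[N:1]2>>CC1(C)C[C:8](C)=[N:7][N:6]=[CH:4]1.[N:2]#[N:1]`

The nitro member: `C[C@]1([N+](=O)[O-])C[C@:8]2(C)[N:7]=[N:6][C@H:4]1[N:2]=[N:1]2>>C[C@]1([N+](=O)[O-])C[C:8](C)=[N:7][N:6]=[CH:4]1.[N:2]#[N:1]`

Read from left to right, both reactions drawn here are of one class: each is a retro-Diels-Alder loss of dinitrogen from the bridged adduct of an azine and an alkene or allene.

In the methyl member and the nitro member alike, the core stays the same: a bridged cage with C4 and C8 as its bridgeheads, tied by three bridges. One bridge is N6-N7, drawn as a double bond, and a second is N1-N2, drawn the same way, with N1 on C8 and N2 on C4. The third bridge has two carbons: a methylene on C8 and a quaternary carbon on C4. C8 carries a methyl group and C4 a single hydrogen. Any two bridges and the bridgeheads make a six-membered ring.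

Two bonds break, C8-N1 and N2-C4, and no bond forms between atoms that were apart. N1-N2 becomes the triple bond of dinitrogen. C8-N7 rises to a double bond, C4-N6 rises to a double bond, and N6-N7 drops to a single bond. Each member gives two products: dinitrogen and a ring made of C8, N7, N6, C4, the quaternary carbon and the methylene.

The one change sits on the quaternary carbon. In the methyl member that carbon carries two methyl groups; in the nitro member one of these is a nitro group. The changed group stands on the neighbour of C4, an atom that itself keeps all its bonds.

One set of geometries, from B3LYP-D3(BJ)/def2-SVP, serves both kinds of energy, and the harmonic frequencies come from there too; which barrier is the lower is said only for gaps over 1.0 kcal/mol; both members' barriers are counted from the reactant at its lowest located minimum; the numbers compared are barriers at B3LYP-D3(BJ)/def2-SVP in the gas phase; for the free energies every molecule counts as an ideal gas at 1 atm and 298.15 K.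

For the methyl member the barrier in electronic energy is 9.9 kcal/mol, for the nitro member it is 8.5 kcal/mol: the nitro member has the lower barrier, by 1.4 kcal/mol.

In free energy the barrier is 7.7 kcal/mol for the methyl member and 6.5 kcal/mol for the nitro member; the nitro member's is the lower by 1.2 kcal/mol.

The change from electronic energy to free energy moves the methyl member's barrier by -2.2 kcal/mol and the nitro member's by -2.0 kcal/mol: the gap (the nitro member's barrier less the methyl member's) goes from -1.4 kcal/mol to -1.2 kcal/mol and so moves by 0.2 kcal/mol.

With 416 pairs of 385 reactions of this class counted, a single barrier moves by a median of 2.2 kcal/mol, the gap of a pair by a median of 0.1 kcal/mol, signs left aside; eight of ten gaps stay within 0.3 kcal/mol; of the 71 pairs with a called gap in electronic energy the order is the same in free energy for 44, the other way round for none and too close to call for 27; the class's count takes in this pair too.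

Turning to a further pair of the class, carry the gap over from electronic energy to free energy unchanged and allow 0.3 kcal/mol, which covers eight cases of ten; the barriers themselves move at least twice as far: 2.2 kcal/mol in the median against 0.1 kcal/mol; none of these numbers says how accurate the harmonic treatment is.

For this pair the gap's move is 0.2 kcal/mol: within the 0.3 kcal/mol that covers eight cases of ten; and the order stands: the lower barrier is the nitro member's in electronic energy and in free energy.

How often such an estimate holds was counted on some computed cases of the class; for further cases it may hold less often.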